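What is the barrier of the step `C[NH:1][C:9]1(CO)[O:8][CH:4]1C>>C[NH:1][CH:4](C)[C:9](CO)=[O:8]` in two kinds of calculation, where does it stand among steps of its class, and what allowance does that give for a next step? Sorted by what happens to the bonds, this step stands with steps that start from one molecule, from two public data sets, recomputed alike, in which likewise a carbon-nitrogen bond forms, a carbon-nitrogen bond breaks, a carbon-oxygen bond breaks and a carbon-oxygen single bond becomes a double bond. For the class it counts which bonds change and which of them share an atom, nothing else in the molecule; no member has more than 10 non-hydrogen atoms. C4-N1 has to form, C4-O8 and N1-C9 have to break, and C9-O8 rises to a double bond. The reactant holds a three-membered ring of C4, O8 and C9, with one oxygen and two carbons in it. C9 has no hydrogen: beside its two ring bonds it carries N1 and a hydroxymethyl group. C4 carries a methyl group and one hydrogen. N1 is an amine nitrogen with a methyl group and one hydrogen on it, bonded to the ring at C9. Of the two bonds that break, C4-O8 belongs to the ring and N1-C9 stands outside it. The new bond C4-N1 joins the nitrogen to the ring carbon next to its old one. At the saddle point N1, C4, O8 and C9 form a ring of four atoms. The product has no ring: C9 is a ketone carbon with O8 as its carbonyl oxygen, and C4 is now an amine carbon bearing N1. Geometries from B3LYP-D3(BJ)/def2-SVP; on them electronic energies in the gas phase, barriers from the minimum at the reactant end of the path. This step's barrier reads 51.1 kcal/mol at B3LYP-D3(BJ)/def2-SVP and 55.1 kcal/mol at ωB97M-V/def2-TZVP, a move by +4.0 kcal/mol. For that change the class's median is +1.0 kcal/mol over 128 steps computed alike; eight of ten lie between -1.4 kcal/mol and +4.9 kcal/mol; this step lies inside that span. The class's median move, +1.0 kcal/mol, is smaller than the allowance, so it is the allowance that counts; take the barrier at B3LYP-D3(BJ)/def2-SVP of a next step computed alike and add the median of its class; the barrier at ωB97M-V/def2-TZVP should lie within 3.9 kcal/mol of that: it held in eight of ten or more of these steps. If nothing is added, this step's barrier at B3LYP-D3(BJ)/def2-SVP is 4.0 kcal/mol off the one at ωB97M-V/def2-TZVP; the class's median added gives a sum of 52.1 kcal/mol, 3.0 kcal/mol away: within the allowance. This step is one of the 128 steps counted.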